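`C[C:8]#[N+:6][O-:3].C1CC1[C:1]#[CH:9]>>C[c:8]1[n:6][o:3][cH:9][c:1]1C1CC1`

`C[C:8]#[N+:6][O-:3].COB(OC)[C:1]#[CH:9]>>COB(OC)[c:1]1[c:8](C)[n:6][o:3][cH:9]1`

The two reactions drawn here belong to one class: read from left to right, each is a 1,3-dipolar cycloaddition of a nitrile oxide to an alkyne.

One group differs between the two structures: the substituent on C1 of the alkyne. In the cyclopropyl member, C1 carries a three-membered carbon ring, joined through one ring carbon. In the dimethoxyboryl member, C1 carries a boron atom with two methoxy groups on it. The rest is shared. The dipole in both members is acetonitrile oxide: a methyl group on C8, C8 triple-bonded to N6, and N6 formally positive and bonded to O3, which is formally negative. The other partner in both is a terminal alkyne, with C1 triple-bonded to C9 and a hydrogen on C9. Two bonds form, C8-C1 and O3-C9, and they close a five-membered ring of O3, N6, C8, C1 and C9. No bond is drawn breaking; C8-N6 and C1-C9 are drawn triple on the left and stand as ring bonds on the right. The varied group sits directly on C1, an atom that takes a new bond, and the dipole is the same in both members. Both products are isoxazoles: C8 keeps its methyl group, C9 keeps its hydrogen, and C1, the ring carbon between them, keeps the cyclopropyl group in one product and the dimethoxyboryl group in the other.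

For either member a barrier is the height above the separated molecules; the geometries come from B3LYP-D3(BJ)/def2-SVP for both levels; no lower barrier is named where the two lie within 1.0 kcal/mol; every barrier below is an electronic energy in the gas phase. For the cyclopropyl member the barrier at B3LYP-D3(BJ)/def2-SVP is 12.9 kcal/mol, for the dimethoxyboryl member it is 8.3 kcal/mol; the gap is 4.6 kcal/mol, and the lower barrier is the dimethoxyboryl member's. At ωB97M-V/def2-TZVP, the cyclopropyl member has a barrier of 16.8 kcal/mol and the dimethoxyboryl member one of 11.9 kcal/mol: the two lie 4.9 kcal/mol apart, and the dimethoxyboryl member has the lower barrier. Between B3LYP-D3(BJ)/def2-SVP and ωB97M-V/def2-TZVP the two barriers move by +3.9 kcal/mol (the cyclopropyl member) and +3.6 kcal/mol (the dimethoxyboryl member); taken as the dimethoxyboryl member's barrier less the cyclopropyl member's, the gap is -4.6 kcal/mol at B3LYP-D3(BJ)/def2-SVP and -4.9 kcal/mol at ωB97M-V/def2-TZVP, a move of 0.3 kcal/mol. Over 342 counted pairs, made of 234 reactions of this class, the sizes of the moves have these medians: 4.2 kcal/mol for a barrier, 0.3 kcal/mol for a gap; for eight of ten gaps the move is 0.9 kcal/mol or less; of the 180 pairs whose gap is called at B3LYP-D3(BJ)/def2-SVP, the order at ωB97M-V/def2-TZVP is the same in 155, the reverse in none and too close to call in 25; this pair is among those counted. If a further pair of this class is in question, carry the gap over from B3LYP-D3(BJ)/def2-SVP to ωB97M-V/def2-TZVP unchanged and allow 0.9 kcal/mol, which covers eight cases of ten; a barrier by itself moves by 4.2 kcal/mol in the median, at least twice as far as a gap (0.3 kcal/mol); the 0.9 kcal/mol comes from the spread of the gaps' moves and says nothing of the error of either level. With 0.3 kcal/mol, the move of this pair's gap lies within the allowance of 0.9 kcal/mol; the order of the two holds, with the dimethoxyboryl member the lower at B3LYP-D3(BJ)/def2-SVP as at ωB97M-V/def2-TZVP.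

How often such an estimate holds was counted on some computed cases of the class; for further cases it may hold less often.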